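`C[C@@:1]12CC[C@@H:2]([N:8]=[N:4]1)[N:5]=[N:7]2>>C[C:1]1=[N:4][N:8]=[CH:2]CC1.[N:5]#[N:7]`

`CC(C)(C)[C@H]1C[C@H:2]2[N:8]=[N:4][C@:1]1(C)[N:7]=[N:5]2>>CC(C)(C)[C@H]1C[CH:2]=[N:8][N:4]=[C:1]1C.[N:5]#[N:7]`

Taken from left to right as drawn, each of the two reactions is a retro-Diels-Alder loss of dinitrogen from the bridged adduct of an azine and an alkene or allene.

Same in the hydrogen member and the tert-butyl member: the labelled atoms and every bond change among them, so I note those once. Left-hand side, each member: one bicyclic molecule with C1 and C2 as bridgeheads. Three two-atom bridges link them: N4 with N8, N7 with N5, and two ring carbons. C1 carries a methyl group, C2 a hydrogen. Right-hand side, each member: two molecules, dinitrogen and a six-membered ring of four carbons and two nitrogens. Bonds gone on the right: C1-N7 breaks and N5-C2 breaks. N7 and N5 make up the dinitrogen, and N7-N5 rises to a triple bond. In the ring, C1-N4 rises to a double bond, C2-N8 rises to a double bond, and N8-N4 drops to a single bond. The one changed group: the hydrogen member has a hydrogen on the bridge carbon bonded to C1, and the tert-butyl member has a tert-butyl group on that carbon. On the left-hand side that carbon is next to C1, an atom whose bonds change; on the right-hand side it is again next to C1, in the six-membered ring. A methylene group stands between that carbon and C2 on each side.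

The same structures, those optimised in the gas phase, are used in both media; a reaction energy is, for both members, the difference between the separate, relaxed molecules of the two sides, left-hand side subtracted from right-hand side; two reaction energies within 1.0 kcal/mol of each other are too close to call; otherwise the more negative one is named as the lower; what is compared throughout is the electronic reaction energy at B3LYP-D3(BJ)/def2-SVP.

For the reaction energy in the gas phase the calculation returns -32.3 kcal/mol for the hydrogen member and -34.1 kcal/mol for the tert-butyl member; the difference comes to 1.8 kcal/mol, and the lower value belongs to the tert-butyl member.

Taken in a conductor-like polarizable continuum model of acetonitrile, the reaction energy is -32.8 kcal/mol in the hydrogen member's case and -34.7 kcal/mol in the tert-butyl member's; the two differ by 1.9 kcal/mol, with the tert-butyl member the lower.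

On paper, the tert-butyl member's reaction forwards and the hydrogen member's backwards add up to an exchange, whose energy is the tert-butyl member's reaction energy less the hydrogen member's.

Putting the conductor-like model of acetonitrile in place of the gas phase shifts the hydrogen member's reaction energy by -0.5 kcal/mol and the tert-butyl member's by -0.6 kcal/mol; the difference reads -1.8 kcal/mol in the gas phase and -1.9 kcal/mol in the conductor-like model of acetonitrile and so changes by 0.1 kcal/mol.

Within the class (416 counted pairs from 385 reactions), the median sizes are 2.4 kcal/mol for the shift of a reaction energy and 0.3 kcal/mol for the change of a difference; in eight pairs out of ten the change stays at 0.7 kcal/mol or less; of 191 pairs with a lower member in the gas phase, that member is still the lower in the conductor-like model of acetonitrile in 157, the other one in none, and the call is too close in 34; this pair is one of the pairs counted for the class.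

Given a further pair from this class, the difference in the gas phase serves as the estimate in the conductor-like model of acetonitrile, to within 0.7 kcal/mol eight times out of ten; in 157 of the 191 ranked pairs the lower member stays the same; for a single reaction energy the median shift is 2.4 kcal/mol: at least twice a difference's 0.3 kcal/mol; the 0.7 kcal/mol reflects how the differences scatter, not how accurate the continuum model is.

This pair: a change of 0.1 kcal/mol in the difference, within the 0.7 kcal/mol that covers eight pairs in ten; in the gas phase as in the conductor-like model of acetonitrile, the lower reaction energy belongs to the tert-butyl member.

How often such an estimate holds was counted on some computed cases of the class; for further cases it may hold less often.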